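`C/[CH:2]=[N+:8](/C)[O-:5].C/[CH:3]=[CH:4]/CO>>C[C@@H:2]1[N:8](C)[O:5][C@H:4](CO)[C@H:3]1C`

`C/[CH:2]=[N+:8](/C)[O-:5].C/[CH:3]=[CH:4]/C(F)(F)F>>C[C@@H:2]1[N:8](C)[O:5][C@H:4](C(F)(F)F)[C@H:3]1C`

The pair shown is made of two reactions of a single class: each time, from left to right as drawn, a 1,3-dipolar cycloaddition of a nitrone to an alkene.

One group separates the two structures: the hydroxymethyl member carries a hydroxymethyl group on C4, and the trifluoromethyl member carries a trifluoromethyl group there. Left-hand side, each time: two molecules. The nitrone is the same in both members, with C2 doubly bonded to N8, a positive formal charge on N8 and a negative one on O5. Its partner is an alkene with a double bond between C3 and C4, and this is the molecule that differs between the members. Right-hand side, each time: one molecule with a five-membered ring. Going round that ring: C2, N8, O5, C4, C3. For both members, two bonds form, C2-C3 and O5-C4, and neither exists on the left-hand side. C2-N8 drops to a single bond, and C3-C4 drops to a single bond. The formal charges on N8 and O5 are gone. Now the changed group. On the left-hand side it stands on C4, an alkene carbon. On the right-hand side it stands on C4 again, now a ring carbon bonded to O5. It sits directly on an atom whose bonds change, at one end of the new O5-C4 bond. The new C2-C3 bond stands next to that atom, at C3.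

Right-hand side less left-hand side, taken between the separate, relaxed molecules of the two sides: that is either member's reaction energy; which member has the lower, that is the more negative, reaction energy is said only for differences above 1.0 kcal/mol; the four numbers rest on the structures optimised at B3LYP-D3(BJ)/def2-SVP; only the level changes; the reaction energies stay electronic and in the gas phase.

At B3LYP/def2-SVP, -26.6 kcal/mol is computed as the reaction energy of the hydroxymethyl member, -22.1 kcal/mol as that of the trifluoromethyl member; the two differ by 4.5 kcal/mol, with the hydroxymethyl member the lower.

For the reaction energy at B3LYP-D3(BJ)/def2-SVP the calculation returns -35.0 kcal/mol for the hydroxymethyl member and -29.6 kcal/mol for the trifluoromethyl member, so that the hydroxymethyl member lies 5.4 kcal/mol lower.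

The trifluoromethyl member's reaction energy less the hydroxymethyl member's equals the energy of an exchange on paper, in which the trifluoromethyl member's reaction runs forwards and the hydroxymethyl member's backwards.

Between B3LYP/def2-SVP and B3LYP-D3(BJ)/def2-SVP the shifts in reaction energy are -8.4 kcal/mol for the hydroxymethyl member, -7.5 kcal/mol for the trifluoromethyl member; the difference between the two changes by 0.9 kcal/mol, from +4.5 kcal/mol to +5.4 kcal/mol.

In this class, where 542 pairs of 654 reactions are counted, a pair's difference changes by a median of 0.6 kcal/mol, against 7.2 kcal/mol for a reaction energy alone, both as sizes; in eight pairs out of ten the change is 1.2 kcal/mol or less; a lower member is named at B3LYP/def2-SVP in 382 pairs; at B3LYP-D3(BJ)/def2-SVP that member stays lower in 344, gives way in 2, and the call is too close in 36; the pairs counted for the class include this pair.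

On a further pair from this class, the difference at B3LYP-D3(BJ)/def2-SVP can be put equal to the one at B3LYP/def2-SVP, a rule that is off by 1.2 kcal/mol or less eight times out of ten; of the 382 ranked pairs the ranking survives in 344; single reaction energies are shifted at least twice as much, 7.2 kcal/mol against 0.6 kcal/mol in the median; the accuracy of either level is not what these counts test.

The rule, applied to this pair, misses by 0.9 kcal/mol, within the 1.2 kcal/mol allowed; and the hydroxymethyl member keeps the lower reaction energy from B3LYP/def2-SVP to B3LYP-D3(BJ)/def2-SVP.

How often such an estimate holds was counted on some computed cases of the class; for further cases it may hold less often.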